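`C[CH:7]=[N+:8]=[N-:9].CS[C:4]#[C:6]C>>CS[C:4]1=[C:6](C)[C@@H:7](C)[N:8]=[N:9]1`

`c1ccc([CH:7]=[N+:8]=[N-:9])cc1.CS[C:4]#[C:6]C>>CS[C:4]1=[C:6](C)[C@H:7](c2ccccc2)[N:8]=[N:9]1`

The pair shown is made of two reactions of a single class: each time, from left to right as drawn, a 1,3-dipolar cycloaddition of a diazo compound to an alkyne.

Same in both: the alkyne, with a methylthio group on C4 and a methyl group on C6, and the diazo unit C7, N8, N9 in the other molecule. Left-hand side of each reaction: two separate molecules, the diazo compound and that alkyne. Right-hand side: one molecule, a five-membered ring made of C4, C6, C7, N8 and N9. The right-hand side has two bonds that the left-hand side lacks: C7-C6 forms and N9-C4 forms, and these close the ring. No bond is lost outright. C7-N8 drops to a single bond. C6-C4 is a triple bond on the left and a double bond on the right. The formal charges on N8 and N9 are gone on the right. The one group to keep track of is the group on C7: a methyl group in the methyl member, a phenyl group in the phenyl member. It sits directly on an atom whose bonds change, on both sides: on the left C7 is the carbon end of the diazo unit, and on the right it is the ring carbon bonded to C6 and N8.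

Reaction energies are ranked with their signs, the more negative being the lower, and not ranked at 1.0 kcal/mol or less apart; the structures of reactants and products were optimised once, at B3LYP-D3(BJ)/def2-SVP, and both levels use them; neither the kind of energy nor the medium changes: each number is an electronic reaction energy in the gas phase; a reaction energy is, for both members, the difference between the separate, relaxed molecules of the two sides, left-hand side subtracted from right-hand side.

At B3LYP/def2-SVP, -48.3 kcal/mol is computed as the reaction energy of the methyl member, -40.6 kcal/mol as that of the phenyl member; the difference comes to 7.7 kcal/mol, and the lower value belongs to the methyl member.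

For the reaction energy at B3LYP-D3(BJ)/def2-SVP the calculation returns -55.9 kcal/mol for the methyl member and -49.5 kcal/mol for the phenyl member: the methyl member is lower in reaction energy by 6.4 kcal/mol.

The difference, the phenyl member's reaction energy less the methyl member's, is what a formal exchange would cost or give: the phenyl member's reaction forwards together with the methyl member's backwards.

The step from B3LYP/def2-SVP to B3LYP-D3(BJ)/def2-SVP changes the reaction energy of the methyl member by -7.6 kcal/mol and that of the phenyl member by -8.9 kcal/mol; the difference was +7.7 kcal/mol and becomes +6.4 kcal/mol: a change of 1.3 kcal/mol.

For this class the count runs over 566 pairs, which draw on 491 reactions: the median sizes are 6.8 kcal/mol for the shift of a reaction energy and 0.8 kcal/mol for the change of a difference; in eight pairs out of ten the change stays at 1.6 kcal/mol or less; for the 415 pairs that can be ranked at B3LYP/def2-SVP, the ranking at B3LYP-D3(BJ)/def2-SVP is the same in 372, reversed in 7 and too close to call in 36; this pair is one of the pairs counted for the class.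

For a pair of the class that was not counted, estimate the difference at B3LYP-D3(BJ)/def2-SVP by the one at B3LYP/def2-SVP; eight times out of ten the two lie within 1.6 kcal/mol; in 372 of the 415 ranked pairs the lower member stays the same; one reaction energy alone shifts by 6.8 kcal/mol in the median, at least double the 0.8 kcal/mol of a difference; the accuracy of either level is not what these counts test.

The rule, applied to this pair, misses by 1.3 kcal/mol, within the 1.6 kcal/mol allowed; and the methyl member keeps the lower reaction energy from B3LYP/def2-SVP to B3LYP-D3(BJ)/def2-SVP.

How often such an estimate holds was counted on some computed cases of the class; for further cases it may hold less often.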